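Let us start with what is on the board. On the left stands `[BH3-:7][NH3+:5]`, with boron B7 joined to nitrogen N5. In the labelled form, `[BH3-:7][NH3+:5]`, we see B7 and N5, whose moving hydrogens we will call H7 and H5, and the drawing puts a formal minus charge on boron and a formal plus charge on nitrogen. Boron carries three hydrogens and nitrogen carries three. Next to it stands `O=CCF`, labelled `FC[CH:6]=[O:1]`: C6 holds one hydrogen, a double bond to O1 and a methylene group, and that methylene group carries the fluorine.

On the right we find `[BH2:7][NH2:5]` and `[OH:1][CH2:6]CF`. Boron and nitrogen have two hydrogens each there, C6 holds the former H7 and O1 holds the former H5. Reading the two sides against each other, two bonds form, H5-O1 and H7-C6, and two break, H5-N5 and B7-H7. C6-O1 drops to a single bond. So H5 travels from nitrogen to oxygen, and H7 travels from boron to carbon.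

The step drawn here, read from left to right, is a transfer of two hydrogens from an amine borane to a carbonyl group.

That leaves us some questions to write up. Where along the path does the transition state come? How high does it stand? Do the bonds change together or one after the other?

To follow the path we first fix our terms. What follows is electronic energy at B3LYP-D3(BJ)/def2-SVP in the gas phase wherever nothing else is named, with each barrier counted from the complex of the two partners. The charges are IAO charges and the bond orders are of Wiberg's kind, in the IAO basis.

Our first look goes to H5 between N5 and O1, and to H7 between B7 and C6. In the calculation, at 1% of the stretch of the path in which the bonds change the electronic energy at B3LYP-D3(BJ)/def2-SVP in the gas phase is 3.0 kcal/mol above the complex of the two partners, with H5-O1 at 1.75 Å (bond order 0.08), H7-C6 at 2.06 Å (0.06), H5-N5 at 1.04 Å (0.82), B7-H7 at 1.23 Å (0.90).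

Now the top of the climb. The transition state comes at 44% of the stretch of the path in which the bonds change. Judged by how far the bond changes have come, the transition state is early. And its height? The computed path carries a barrier of 7.2 kcal/mol in electronic energy above the complex of the two partners at B3LYP-D3(BJ)/def2-SVP in the gas phase. Beside that we set a barrier of 11.4 kcal/mol in electronic energy above the complex of the two partners at ωB97M-V/def2-TZVP//B3LYP-D3(BJ)/def2-SVP in the gas phase.

Next comes the order of events. The path has a single stage. Take the hydrogen moving between nitrogen and oxygen. Along the path H5-O1 and H5-N5 change together, and at the transition state, H5-O1 and H5-N5 are about equally far along. On the path itself, H5-O1 reaches half of its change at 52% of the stretch of the path in which the bonds change, and H5-N5 reaches half of its change at 52% of that stretch.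

Then we take the hydrogen moving between boron and carbon. On the path, H7-C6 reaches half of its change at 47% of that stretch, and B7-H7 reaches half of its change at 46% of that stretch. B7-H7 and H7-C6 are about equally far along at the transition state.

How do the two hydrogens compare at the transition state? At the transition state, B7-H7 is further along than H5-O1, and at the transition state, H5-N5 is less advanced than B7-H7.

Beyond the saddle point we turn to the same four bonds again, this time toward the far end of the stretch. In the computed path, at 96% of the stretch of the path in which the bonds change the electronic energy at B3LYP-D3(BJ)/def2-SVP in the gas phase is 14.6 kcal/mol below the complex of the two partners, with H5-O1 at 0.97 Å (bond order 0.79), H7-C6 at 1.11 Å (0.88), H5-N5 at 1.84 Å (0.09), B7-H7 at 1.94 Å (0.06). The point at 96% of that stretch is not the path's end: its energy stands 4.3 kcal/mol above the minimum at the product end of the path. Across the whole path the calculation finds a -18.9 kcal/mol reaction energy in electronic energy between the minima at the two ends of the path at B3LYP-D3(BJ)/def2-SVP in the gas phase.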